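`COC(=O)[CH:8]=[N+:3]=[N-:1].Clc1ccc(C[C:7]#[CH:6])cc1`

The task is to follow this step along its path from the reactant end to the product end and to state how high its barrier is and where its transition state lies.

The ring in which the bonds change holds five atoms, C8, N3, N1, C6 and C7, and the reaction as drawn is `COC(=O)[CH:8]=[N+:3]=[N-:1].Clc1ccc(C[C:7]#[CH:6])cc1>>COC(=O)[C@H:8]1[N:3]=[N:1][CH:6]=[C:7]1Cc1ccc(Cl)cc1`. The step drawn here, read from left to right, is a 1,3-dipolar cycloaddition of a diazo compound to an alkyne.

On the left stands `COC(=O)[CH:8]=[N+:3]=[N-:1]`: C8 carries the ester group and one hydrogen and is joined to N3, and N3 is joined to the end atom N1. Beside it stands `[CH:6]#[C:7]Cc1ccc(Cl)cc1`: C6 is the end carbon of the triple bond and carries one hydrogen, and C7 carries a methylene group joined to the chlorinated benzene ring. On the right stands `COC(=O)[C@H:8]1[N:3]=[N:1][CH:6]=[C:7]1Cc1ccc(Cl)cc1`, a ring of five atoms in which C8 is joined to N3 and C7, N3 is doubly bonded to N1, N1 is joined to C6, and C6 is doubly bonded to C7. Two bonds form, C8-C7 and N1-C6. C8-N3 is drawn double on the left and single on the right. C7-C6 is drawn triple on the left and double on the right. C8 keeps its ester group and its hydrogen, C7 keeps its methylene group, and C6 keeps its hydrogen.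

The path has a single stage. Energies are given in electronic energy at B3LYP-D3(BJ)/def2-SVP in the gas phase and a barrier is counted from the complex of the two partners, unless something else is named. Bond orders are Wiberg bond orders in the IAO basis.

The atoms to watch along the path are C8 and C7, and N1 and C6. In the calculation, at 2% of the stretch of the path in which the bonds change, the electronic energy at B3LYP-D3(BJ)/def2-SVP in the gas phase is 13.9 kcal/mol above the complex of the two partners, with C8-C7 at 2.61 Å (bond order 0.06), N1-C6 at 2.52 Å (0.06).

How high is the barrier? The calculation gives a 24.0 kcal/mol barrier above the complex of the two partners, in electronic energy at B3LYP-D3(BJ)/def2-SVP in the gas phase. Beside it stands a 25.8 kcal/mol barrier above the complex of the two partners, in electronic energy at ωB97M-V/def2-TZVP//B3LYP-D3(BJ)/def2-SVP in the gas phase.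

Where does the transition state lie? 34% of the stretch of the path in which the bonds change lies before the transition state. The two forming bonds have made 29% of their change in bond order at the transition state, on average: by that measure (under 40% early, over 60% late) it is early; where it lies on the way, in per cent of the stretch, is another measure.

What are the distances C8-C7 and N1-C6 at that point? On the computed path, at 34% of the stretch of the path in which the bonds change, the electronic energy at B3LYP-D3(BJ)/def2-SVP in the gas phase is 24.0 kcal/mol above the complex of the two partners, with C8-C7 at 2.24 Å (bond order 0.31), N1-C6 at 2.21 Å (0.31).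

Turn then to C8-C7 and N1-C6 beyond the barrier. At 74% of that stretch the energy is -4.6 kcal/mol, with C8-C7 at 1.76 Å (bond order 0.83), N1-C6 at 1.83 Å (0.80). The path goes on beyond the point at 74% of that stretch: the energy there is still 33.3 kcal/mol above the minimum at the product end of the path. The step has a -37.9 kcal/mol reaction energy between the minima at the two ends of the path, in electronic energy at B3LYP-D3(BJ)/def2-SVP in the gas phase.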